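In the ketene `CC(C)[C:2](C)=[C:5]=O`, the end carbon C2 carries a methyl group and an isopropyl group and is doubly bonded to the central carbon C5. C5 in turn is doubly bonded to the ketene's oxygen, which bears no label, and it carries no substituent of its own. In the aldehyde `FC(F)(F)[CH:1]=[O:6]`, which is trifluoroacetaldehyde, the carbonyl carbon C1 carries one hydrogen and a trifluoromethyl group and is doubly bonded to the oxygen O6. O6 has no other neighbour. Of the four reacting atoms, C2 and C1 therefore bear all the substituents, while C5 and O6 bear none.

The whole change is written `CC(C)[C:2](C)=[C:5]=O.FC(F)(F)[CH:1]=[O:6]>>CC(C)[C@:2]1(C)[C:5](=O)[O:6][C@@H:1]1C(F)(F)F`. Two bonds form: C2-C1 joins the end carbon of the ketene to the carbonyl carbon of the aldehyde, and C5-O6 joins the central carbon of the ketene to the aldehyde oxygen. In the same step C2-C5 drops to a single bond and C1-O6 drops to a single bond. The ketene's unlabelled oxygen stays doubly bonded to C5 throughout.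

The product `CC(C)[C@:2]1(C)[C:5](=O)[O:6][C@@H:1]1C(F)(F)F` is a beta-lactone, a four-membered ring of three carbons and one oxygen. Going round this ring, the atoms run C2, C5, O6, C1. C2 is now a ring carbon with four carbon neighbours: C1, C5, the methyl carbon and the isopropyl carbon. C5 is the carbonyl carbon of the lactone, singly bonded to the ring oxygen O6. C1 keeps its hydrogen and its trifluoromethyl group and now stands between O6 and C2. The methyl and isopropyl groups thus sit on the ring carbon directly beside the one that bears the trifluoromethyl group. C2 and C1 are both stereocentres in the product as drawn.

32 reactions that we have computed ourselves make up a card of this reaction's class: each, as drawn, a [2+2] cycloaddition of a ketene with a carbonyl compound to a beta-lactone, each with a path that joins its two ends; all of them pair a disubstituted ketene with an aliphatic aldehyde, and vary in the second group, beside methyl, on the ketene's end carbon and in the group on the aldehyde's carbonyl carbon. Energies are electronic energies at ωB97M-V/def2-TZVP//B3LYP-D3(BJ)/def2-SVP in the gas phase; a barrier counts from the separated molecules. The card's median barrier is 22.8 kcal/mol, and eight of ten of its barriers lie between 16.3 kcal/mol and 26.7 kcal/mol. As an estimate for a member left out, the median of the others has a mean absolute error of 3.5 kcal/mol; for 25% of the members it lies within two kcal/mol. Left out in its turn, this reaction is given 22.9 kcal/mol. Calculated, the barrier is 20.2 kcal/mol. That lies inside the span of the card's middle eight tenths. The estimate is 2.7 kcal/mol too high; this miss is smaller than the card's mean error, 3.5 kcal/mol. At the saddle point, for C2-C1 the card's middle eight tenths run from 2.13 Å to 2.56 Å, the card's estimate is 2.35 Å, the calculated length 1.94 Å; for C5-O6 the card's middle eight tenths run from 1.66 Å to 2.14 Å, the card's estimate is 1.84 Å, the calculated length 2.23 Å. Judged by how far the bond changes have come, the transition state is early.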